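At the reactant end of the path no bond has started to change, and the two molecules are those on the left of this scheme: `O=c1o[cH:5][cH:7][cH:6][c:8]1C(F)(F)F.CO[C:9]#[CH:1]>>CO[C:9]1=[CH:1][C@@:8]2(C(F)(F)F)C(=O)O[C@@H:5]1[CH:7]=[CH:6]2`. As drawn, from left to right, this step is a Diels-Alder reaction of a 2-pyrone with an alkyne.

The pyrone is a six-membered ring of five carbons and one oxygen, and one of those carbons carries an exocyclic carbonyl oxygen. Going round the ring from the ring oxygen, one meets C5, C7, C6, C8 and then the carbonyl carbon, which closes the ring back to the ring oxygen. C5, C7 and C6 each carry a hydrogen. C5 is bonded directly to the ring oxygen. C8 carries the trifluoromethyl group and is bonded directly to the carbonyl carbon. The ring can be written with double bonds at C8-C6 and C7-C5, joined by the single bond C6-C7. The alkyne is a short molecule with one triple bond, C1-C9. C9 carries a methoxy group, attached through its oxygen, and C1 carries a hydrogen.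

The reacting atoms are therefore the two ends of the diene unit, C8 and C5, and the two ends of the triple bond, C1 and C9. Two new bonds form: C8-C1 joins the carbon bearing the trifluoromethyl group to the hydrogen-bearing end of the alkyne, and C5-C9 joins the carbon next to the ring oxygen to the methoxy-bearing end. No bond breaks in this step. Within the old ring, C8-C6 drops to a single bond, C7-C5 drops to a single bond and C6-C7 rises to a double bond. C1-C9, a triple bond in the alkyne, stands as a double bond in the product. In the product, C8 holds four carbon neighbours: the carbon of the trifluoromethyl group, the carbonyl carbon, C6 and C1. C5 holds a hydrogen, the ring oxygen, C7 and C9. Three bridges of two atoms each now link C8 and C5: the carbonyl carbon with the ring oxygen, C6 with C7, and C1 with C9. The methoxy group stays on C9.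

A bond's progress is the share made of its change in Wiberg bond order from end to end of the path; the energies, electronic, in the gas phase, at B3LYP-D3(BJ)/def2-SVP, count from the complex of the two partners. This step's barrier is 25.1 kcal/mol and its reaction energy -39.3 kcal/mol. At the saddle point C8-C1 measures 2.37 Å (bond order 0.27) and C5-C9 measures 2.13 Å (bond order 0.35). On the mean the two forming bonds have come 32% of their way at the saddle point; the 157 steps of its class computed alike show a median of 33%, eight of ten between 31% and 35%: this step lies at the lower edge of that span, within a point of its end. These steps split at their median reaction energy, -31.9 kcal/mol: the more downhill half has its saddle points at a median of 32%, the other half at 34%: in this class the bonds have come less far at the saddle points of the more downhill steps; this step is of the more downhill half. Over 154 classes computed alike the classes' saddle points lie at a median of 26% in the most downhill third of the classes, by their median reaction energies (-108.0 kcal/mol to -35.0 kcal/mol), of 39% in the middle third and of 51% in the third at the uphill end (-10.0 kcal/mol to +38.3 kcal/mol); this step's class, at -31.9 kcal/mol, stands in the middle third; for related steps textbooks know this direction, the more downhill the earlier the saddle point, as the Hammond postulate. Within 2 points of the median of this step's class: there lie eight of ten or more of its steps, and so much a next step of the class has to allow for; less far the more downhill that next step is.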